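`C[C:4]1(C)[CH:6]=[CH:1][CH:9]=[CH:7][S:8]1>>C[C:4](C)=[CH:6]/[CH:1]=[CH:9]\[CH:7]=[S:8]`

`C[C:6]1=[CH:1][CH:9]=[CH:7][S:8][C:4]1(C)C>>C[C:6](/[CH:1]=[CH:9]\[CH:7]=[S:8])=[C:4](C)C`

As drawn, from left to right, either reaction is a six-electron ring opening of a 2H-thiopyran, in which the bond from sulfur to the saturated ring carbon breaks, to an open-chain thiocarbonyl compound with a cis middle double bond.

Both members share one skeleton: a six-membered ring of S8, C4, C6, C1, C9 and C7, in which C4 carries two methyl groups and S8 is bonded to C4 and C7. The ring holds two double bonds, C6-C1 and C9-C7. In both members S8-C4 breaks, no new bond forms between atoms, and the ring opens. Along the chain, C4-C6, C1-C9 and S8-C7 each rise to a double bond, and C6-C1 and C9-C7 each drop to a single bond. The one changed group stands on C6: the hydrogen member has a hydrogen atom there, the methyl member a methyl group. C6 is bonded to C4, so this group sits next to an atom of the breaking bond. Each product is an open chain with a thiocarbonyl end at S8 and, at the other end, the two methyl groups on C4; the methyl member's product has a third methyl group on C6.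

A gap is called only where it is larger than 1.0 kcal/mol; both levels use one set of geometries, optimised at B3LYP-D3(BJ)/def2-SVP; the barriers are given in electronic energy, in the gas phase; both members' barriers are counted from the reactant at its lowest located minimum. The hydrogen member comes to a barrier of 29.6 kcal/mol at M06-2X/def2-TZVP, the methyl member to one of 31.5 kcal/mol; between the two lies a gap of 1.9 kcal/mol, the hydrogen member being the lower. At ωB97M-V/def2-TZVP the calculation gives 30.9 kcal/mol for the hydrogen member and 32.7 kcal/mol for the methyl member: the hydrogen member has the lower barrier, by 1.8 kcal/mol. The hydrogen member's barrier moves by +1.3 kcal/mol from M06-2X/def2-TZVP to ωB97M-V/def2-TZVP, the methyl member's by +1.2 kcal/mol: the gap (the methyl member's barrier less the hydrogen member's) goes from +1.9 kcal/mol to +1.8 kcal/mol and so moves by 0.1 kcal/mol. Across 263 counted pairs of 242 reactions in this class, the sizes of the moves have these medians: 1.2 kcal/mol for a barrier, 0.2 kcal/mol for a gap; for eight of ten gaps the move is 0.4 kcal/mol or less; where the gap is called at M06-2X/def2-TZVP, in 154 pairs, the order holds at ωB97M-V/def2-TZVP in 148, turns in none and is too close to call in 6; this pair is among those counted. When a further pair of the class is taken up, the gap at ωB97M-V/def2-TZVP is estimated as the gap at M06-2X/def2-TZVP, plus or minus 0.4 kcal/mol in eight cases of ten; a barrier by itself moves by 1.2 kcal/mol in the median, at least twice as far as a gap (0.2 kcal/mol); none of these numbers says how accurate either level is. The gap of this pair moves by 0.1 kcal/mol, which lies within the 0.4 kcal/mol that covers eight cases of ten; the hydrogen member has the lower barrier at M06-2X/def2-TZVP and at ωB97M-V/def2-TZVP alike: the order holds.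

How often such an estimate holds was counted on some computed cases of the class; for further cases it may hold less often.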